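In the reaction `C[C:5]#[N+:7][CH2-:9].C[C:2](C)=[CH:6]CC#N>>C[C:5]1=[N:7][CH2:9][C:2](C)(C)[C@H:6]1CC#N`, two bonds have to be made, C5-C6 and C9-C2, and C6-C2 drops to a single bond and C5-N7 to a double bond. Every pair of atoms joined on the left stays joined on the right, and the drawing shows no bond that has to be cut completely. The first reactant, `C[C:5]#[N+:7][CH2-:9]`, offers a chain of three atoms, C5, N7 and C9: C5 bears a methyl group and is triple-bonded to N7, which has the formal positive charge, and C9 is a methylene end with the formal negative charge. The second reactant, `C[C:2](C)=[CH:6]CC#N`, holds the double bond C6-C2. C2 bears two methyl groups, and C6 bears one hydrogen and a methylene group that carries the cyano group. The new bonds join C5 to C6 and C9 to C2, so the two ends of the chain link to the two ends of the double bond and a ring closes. The product `C[C:5]1=[N:7][CH2:9][C:2](C)(C)[C@H:6]1CC#N` contains a five-membered ring with one carbon-nitrogen double bond. In that ring C2 keeps both methyl groups, C5 keeps its methyl group, and C6 keeps the side chain with the cyano group and is a stereocentre as drawn.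

As drawn, from left to right, this step is a 1,3-dipolar cycloaddition of a nitrile ylide to an alkene. The structures leave open how high the barrier stands and where on the path the transition state lies. The setting, unless another is named: electronic energy, B3LYP-D3(BJ)/def2-SVP, the gas phase, with a barrier measured from the complex of the two partners. By bond order is meant the Wiberg bond order in the IAO basis, by charge the IAO charge.

The pairs to follow along the path are C5 with C6 and C9 with C2. The point at 25% of the stretch of the path in which the bonds change has an electronic energy at B3LYP-D3(BJ)/def2-SVP in the gas phase of 10.0 kcal/mol above the complex of the two partners, with 2.54 Å for C5-C6 (bond order 0.14), 2.59 Å for C9-C2 (0.15). Where does the transition state lie? The transition state comes at 36% of the stretch of the path in which the bonds change. How high does the saddle point stand? The calculation gives an 11.0 kcal/mol barrier at B3LYP-D3(BJ)/def2-SVP in the gas phase, in electronic energy, above the complex of the two partners. A second computed figure is a 12.6 kcal/mol barrier at ωB97M-V/def2-TZVP//B3LYP-D3(BJ)/def2-SVP in the gas phase, in electronic energy, above the complex of the two partners. Is this transition state early or late? Early or late is judged here by the bond orders: on average the two forming bonds have come 25% of their way at the transition state (early under 40%, late over 60%), which makes it early; the place on the way, in per cent of the stretch, is a second measure. Along the path the bonds change in one stage.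

Returning to the atoms C5, C6, C9 and C2, in the calculation the point at 49% of the stretch of the path in which the bonds change has an electronic energy at B3LYP-D3(BJ)/def2-SVP in the gas phase of 8.5 kcal/mol above the complex of the two partners, with 2.31 Å for C5-C6 (bond order 0.40), 2.26 Å for C9-C2 (0.43). From the point at 49% of that stretch the energy has 70.9 kcal/mol yet to fall to the minimum at the product end of the path. In the calculation the step has a reaction energy of -62.4 kcal/mol at B3LYP-D3(BJ)/def2-SVP in the gas phase, in electronic energy, between the minima at the two ends of the path. This step's reaction energy is better taken from ωB97M-V/def2-TZVP, which on the same geometries gives -71.2 kcal/mol.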